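Let us begin with what the forecaster could see, and what it could not. It had the drawn structures, the list of bonds that change, and the question. It had no number from any calculation. You are in the same position for a moment, so look at the reactant, `N/[CH:2]=[N:9]/[C:5](=O)[CH:1]=O`. C2 carries H2 and an amino group and is double-bonded to N9. N9 is joined to the carbonyl carbon C5, and C5 is joined to the aldehyde carbon C1. The products are `[NH2+]=[C-:2][N:9]=[C:5]=O` and `O=[CH2:1]`. What has to happen? C1-H2 forms, C2-H2 breaks, and C5-C1 breaks. The reacting atoms C2, N9, C5, C1 and H2 close a ring of five atoms as the hydrogen crosses over.

How did the forecaster get from there to its guesses? The forecaster reasoned that a five-membered arrangement is an uncomfortable one for moving a hydrogen. It mistakenly thought that the electrons left at C2 could not settle into a neutral fragment (the drawn ylide is a resonance form of a neutral aminocarbene), and inferred that the charge-separated product should lie high above the reactant. The forecaster concluded that the transition state would look like the products and that the barrier would be very high. The forecaster judged that the help from the amino group and from the two carbonyl oxygens would not make up for this. For the geometry, it reasoned that the new bond to H2 should already be fairly short and that the old bond to H2 should be well stretched.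

Now to the computed saddle point, geometry before energy. Where is the hydrogen? The optimised structure has C1-H2 at 1.29 Å at the transition state, and the forecast of 1.30 Å for C1-H2 came out 0.01 Å too long, which counts as a hit. On the other side of the hydrogen we find C2-H2 at 1.51 Å; on this distance, the forecast of 1.50 Å for C2-H2 came out 0.01 Å too short, which counts as a hit. The bond between the two carbonyl carbons starts with C5-C1 at 1.54 Å at the reactant end of the path, and at the saddle point you meet C5-C1 at 2.17 Å at the transition state.

Lengths are one way of asking how far a bond has come; bond orders are another. A word on terms: by bond order is meant the Wiberg bond order in the IAO basis, by charge the IAO charge, at B3LYP-D3(BJ)/def2-SVP. Take the hydrogen's two bonds: C1-H2 has made 63% of its change in bond order at the transition state, and C2-H2 has made 63% of its change in bond order. For the carbon-carbon bond, C5-C1 has made 71% of its change in bond order. And for the set, on average the three forming and breaking bonds stand at 66% of their change in bond order. Where on the path does that put the saddle point? The blind forecast that the transition state would be late holds: this is a late transition state.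

What remains is the height of the climb. The convention comes with it: the level is M06-2X/def2-TZVP//B3LYP-D3(BJ)/def2-SVP in the gas phase and the energies are given in electronic energy, unless something else is named; a barrier is counted from the minimum at the reactant end of the path. The products end up at a reaction energy of 40.2 kcal/mol in electronic energy between the minima at the two ends of the path at M06-2X/def2-TZVP//B3LYP-D3(BJ)/def2-SVP in the gas phase. How high is the saddle point itself? Two other levels can be asked before the main one. One of them yields a 64.6 kcal/mol barrier in electronic energy above the minimum at the reactant end of the path at B3LYP-D3(BJ)/def2-SVP in the gas phase. Another yields a 68.7 kcal/mol barrier in electronic energy above the minimum at the reactant end of the path at ωB97M-V/def2-TZVP//B3LYP-D3(BJ)/def2-SVP in the gas phase. Then comes the main one, and here the calculation finds a 69.0 kcal/mol barrier in electronic energy above the minimum at the reactant end of the path at M06-2X/def2-TZVP//B3LYP-D3(BJ)/def2-SVP in the gas phase. The blind forecast of 68.0 kcal/mol for the barrier in electronic energy above the minimum at the reactant end of the path at M06-2X/def2-TZVP//B3LYP-D3(BJ)/def2-SVP in the gas phase came out 1.0 kcal/mol too low, which counts as a hit.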